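I start with the step as drawn: `CO[c:2]1o[cH:9][cH:6][cH:4]1.c1cncc(C[CH:5]=[O:3])c1>>CO[C@@:2]12O[C@@H:9]([CH:6]=[CH:4]1)[C@@H:5](Cc1cccnc1)[O:3]2`.

The forecaster thought of the five-membered ring as the diene and of the carbonyl group as the dienophile. As drawn, from left to right, this step is a hetero-Diels-Alder reaction of a diene with a heterodienophile. Partner A is `CO[c:2]1[cH:4][cH:6][cH:9]o1`, which bears C2, C4, C6 and C9, and partner B is `[O:3]=[CH:5]Cc1cccnc1`, which bears O3 and C5.

I go through the structures before anything else. C2 carries the methoxy group. C2 and C9 are the two ring carbons joined to the ring oxygen. C5 is the carbonyl carbon and O3 its oxygen. A methylene links C5 to the pyridine ring. Two bonds form: C9-C5 and C2-O3. C2 ends up bonded to three oxygens: the methoxy oxygen, the old ring oxygen and O3. In the drawn product, C9-C6 and C4-C2 drop to single bonds. C6-C4 rises to a double bond. C5-O3 drops to a single bond. That settles the bookkeeping.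

Now the forecaster's line of thought, one link at a time. The forecaster reasoned that the methoxy group would make C9 the most nucleophilic carbon of the diene. It thought C2 could carry positive charge with help from the methoxy oxygen. It judged the carbonyl carbon of the aldehyde to be only moderately electrophilic. The forecaster pictured one concerted passage with C9-C5 forming well ahead of C2-O3. It expected C2-O3 to remain the longer of the two contacts at the saddle point. The forecaster reasoned that one advanced bond and one hardly begun would place the transition state centrally overall.

The height of the pass came next for the forecaster. It reasoned that the ring would resist giving up its delocalised electrons. It thought an unactivated aldehyde would be a weak dienophile. The forecaster argued that both features would make the electronic barrier considerable. It expected the loss of translational and rotational entropy on association to push the free-energy barrier higher still.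

I leave the forecast there and turn to the calculation. The level is ωB97X-D/def2-SVP//B3LYP-D3(BJ)/def2-SVP in the gas phase, the energies are given in free energy (harmonic, 1 atm) and a barrier is counted from the separated molecules, unless something else is named.

How high is the climb? The calculation gives a barrier of 28.6 kcal/mol in free energy (harmonic, 1 atm) above the separated molecules at ωB97X-D/def2-SVP//B3LYP-D3(BJ)/def2-SVP in the gas phase. The blind forecast of 28.0 kcal/mol for the barrier in free energy (harmonic, 1 atm) above the separated molecules at ωB97X-D/def2-SVP//B3LYP-D3(BJ)/def2-SVP in the gas phase came out 0.6 kcal/mol too low, which counts as a hit.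

Across the whole step I note a 10.8 kcal/mol reaction energy in free energy (harmonic, 1 atm) between the separate, relaxed molecules of the two sides at ωB97X-D/def2-SVP//B3LYP-D3(BJ)/def2-SVP in the gas phase.

Next I look at the frontier orbitals of the two molecules. I set the HOMO of partner A at -5.5 eV at B3LYP-D3(BJ)/def2-SVP beside the LUMO of partner B at -1.3 eV at B3LYP-D3(BJ)/def2-SVP. Then I set the HOMO of partner B at -7.0 eV at B3LYP-D3(BJ)/def2-SVP beside the LUMO of partner A at 0.7 eV at B3LYP-D3(BJ)/def2-SVP. The gap from the HOMO of partner A to the LUMO of partner B at B3LYP-D3(BJ)/def2-SVP, 4.2 eV, is smaller than the gap from the HOMO of partner B to the LUMO of partner A at B3LYP-D3(BJ)/def2-SVP, 7.7 eV.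

I fix my terms before I touch any charge or bond order: the charges are IAO charges and the bond orders are of Wiberg's kind, in the IAO basis, at B3LYP-D3(BJ)/def2-SVP. At the saddle point, partner A has given up 0.38 e of charge at the transition state. On the other side, partner B has taken up 0.38 e of charge at the transition state.

Now the geometry, one bond at a time. The optimised saddle point has a C9-C5 distance of 1.81 Å at the transition state. The forecast of 2.05 Å for C9-C5 came out 0.24 Å too long.

The carbon-oxygen contact comes next, with a C2-O3 distance of 2.17 Å. The forecast of 2.45 Å for C2-O3 came out 0.28 Å too long.

For reference I also note where the path ends: a C9-C5 distance of 1.57 Å at the product end of the path and a C2-O3 distance of 1.46 Å.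

How far have the bonds come at the saddle point? I find C9-C5 with a bond order of 0.63 at the transition state and C2-O3 with a bond order of 0.23. Around the old ring I find C6-C4 with a bond order of 1.62, C9-C6 with a bond order of 1.18 and C4-C2 with a bond order of 1.19. The carbonyl unit has C5-O3 with a bond order of 1.33.

I put these on a common scale. C9-C5 stands at 66% of its change in bond order. C2-O3 stands at 26% of its change in bond order. On average the two forming bonds stand at 46% of their change in bond order. The blind forecast that the transition state would be central holds: the transition state is central.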